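Which bonds have to be made and which broken? Here is the step: `COC(=O)[C:3](/[CH:9]=[CH:5]/c1ccccc1Cl)=[N+:2]=[N-:1]>>COC(=O)[C:3]1=[CH:9][C@@H:5](c2ccccc2Cl)[N:1]=[N:2]1`. C5-N1 forms. As drawn, no bond breaks. C9-C3 rises to a double bond. C5-C9 drops to a single bond, and so does N2-C3.

I check the atoms one by one. In the reactant, N1, N2, C3, C9 and C5 form an open chain, with C9 joined to C3 and to C5. N1 is the end of that chain at one side and C5 is the end at the other. Joining these two ends closes a five-membered ring in the product. The ester group stays on C3. The chlorophenyl group stays on C5. C9 keeps its hydrogen. C5 ends up with four single bonds: to C9, to N1, to its hydrogen and to the chlorophenyl group. The formal charges on N2 and N1 in the reactant are absent from the product.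

As drawn, from left to right, this step is a 1,5-electrocyclisation of a vinyldiazo compound to a 3H-pyrazole.

Now I fix the setting. The saddle point and the minima on both sides were optimised at B3LYP-D3(BJ)/def2-SVP. Every other level is a single point on those structures. Two questions are open. How high is the saddle point above the reactant minimum at each level? Where does the product minimum stand at each level?

What follows is electronic energy at B3LYP-D3(BJ)/def2-SVP in the gas phase wherever nothing else is named, with each barrier counted from the minimum at the reactant end of the path. I start at home, where the calculation gives a barrier in electronic energy above the minimum at the reactant end of the path at B3LYP-D3(BJ)/def2-SVP in the gas phase that comes to 27.2 kcal/mol.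

I keep the functional and change the basis set. The single point delivers a barrier in electronic energy above the minimum at the reactant end of the path at B3LYP-D3(BJ)/def2-TZVP//B3LYP-D3(BJ)/def2-SVP in the gas phase that comes to 26.6 kcal/mol.

Now I change the functional and keep that basis set. This single point yields a barrier in electronic energy above the minimum at the reactant end of the path at M06-2X/def2-TZVP//B3LYP-D3(BJ)/def2-SVP in the gas phase that comes to 30.9 kcal/mol.

One more functional on that basis set. Here I write down a barrier in electronic energy above the minimum at the reactant end of the path at ωB97M-V/def2-TZVP//B3LYP-D3(BJ)/def2-SVP in the gas phase that comes to 27.5 kcal/mol.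

The last level changes functional and basis set at once. It returns a barrier in electronic energy above the minimum at the reactant end of the path at ωB97X-D/6-311+G(d,p)//B3LYP-D3(BJ)/def2-SVP in the gas phase that comes to 28.0 kcal/mol.

Now the second question, the product end, in the same order. I begin with a reaction energy of 6.2 kcal/mol in electronic energy between the minima at the two ends of the path at B3LYP-D3(BJ)/def2-SVP in the gas phase. The change of basis set brings a reaction energy of 6.2 kcal/mol in electronic energy between the minima at the two ends of the path at B3LYP-D3(BJ)/def2-TZVP//B3LYP-D3(BJ)/def2-SVP in the gas phase. Next I note a reaction energy of 1.7 kcal/mol in electronic energy between the minima at the two ends of the path at M06-2X/def2-TZVP//B3LYP-D3(BJ)/def2-SVP in the gas phase. Then comes a reaction energy of -3.5 kcal/mol in electronic energy between the minima at the two ends of the path at ωB97M-V/def2-TZVP//B3LYP-D3(BJ)/def2-SVP in the gas phase. I close this list with a reaction energy of -2.0 kcal/mol in electronic energy between the minima at the two ends of the path at ωB97X-D/6-311+G(d,p)//B3LYP-D3(BJ)/def2-SVP in the gas phase.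

Back to the barrier. How far does each single point stand from the geometry's own level? I keep my order and take the basis set change to start.

Set against B3LYP-D3(BJ)/def2-SVP, B3LYP-D3(BJ)/def2-TZVP//B3LYP-D3(BJ)/def2-SVP moves the barrier, counted from the minimum at the reactant end of the path, by 0.5 kcal/mol, which counts as about the same, both in electronic energy in the gas phase.

Next, the first change of functional.

Set against B3LYP-D3(BJ)/def2-SVP, M06-2X/def2-TZVP//B3LYP-D3(BJ)/def2-SVP raises the barrier, counted from the minimum at the reactant end of the path, by 3.7 kcal/mol, both in electronic energy in the gas phase.

Then the second change of functional.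

Set against B3LYP-D3(BJ)/def2-SVP, ωB97M-V/def2-TZVP//B3LYP-D3(BJ)/def2-SVP moves the barrier, counted from the minimum at the reactant end of the path, by 0.3 kcal/mol, which counts as about the same, both in electronic energy in the gas phase.

Last, the level with both changes.

Set against B3LYP-D3(BJ)/def2-SVP, ωB97X-D/6-311+G(d,p)//B3LYP-D3(BJ)/def2-SVP moves the barrier, counted from the minimum at the reactant end of the path, by 0.8 kcal/mol, which counts as about the same, both in electronic energy in the gas phase.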